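Read from the drawn structures, `CC[C:4]#[N+:7][S-:1].CC(C)(C)[C:8]#[CH:5]>>CC[c:4]1[n:7][s:1][cH:5][c:8]1C(C)(C)C` places an ethyl group on C4, a tert-butyl group on C8 and a hydrogen on C5. Partner A is `CC[C:4]#[N+:7][S-:1]`, which bears S1, C4 and N7, and partner B is `[CH:5]#[C:8]C(C)(C)C`, which bears C5 and C8. In partner A the chain runs from C4 through N7 to S1, with a formal positive charge on N7 and a formal negative charge on S1. The step drawn here, read from left to right, is a 1,3-dipolar cycloaddition of a nitrile sulfide to an alkyne. Two bonds form, C4-C8 and S1-C5. The product holds a five-membered ring. C4-N7 and C8-C5 are drawn as triple bonds on the left and as ring bonds on the right. No bond breaks. Throughout, by bond order is meant the Wiberg bond order in the IAO basis, by charge the IAO charge, at B3LYP-D3(BJ)/def2-SVP.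

The forecaster reasoned that the largest frontier coefficient of the dipole sits on sulfur. It reasoned that the unsubstituted alkyne end C5 carries the larger coefficient of the accepting orbital. The sulfur contact with C5 should then be the dominant interaction. The tert-butyl group on C8 should push the same way and hold C4-C8 back. The forecaster concluded that S1-C5 would be further along than C4-C8 at the transition state. The forecaster judged a sulfur-carbon bond long by nature. S1-C5 would then measure the longer of the two contacts despite its lead. A reactive dipole meeting an open alkyne end at C5 should ease the climb from the complex.

How long are the two contacts at the transition state? The saddle point shows lengths of 2.45 Å for C4-C8 and 2.63 Å for S1-C5 at the transition state. The forecast of 2.30 Å for C4-C8 came out 0.15 Å too short, which counts as a hit. The forecast of 2.40 Å for S1-C5 came out 0.23 Å too short. How far has each bond come there? The optimised structure has C4-C8 with a bond order of 0.23 and S1-C5 with a bond order of 0.26. C4-C8 has covered 19% of the way to its product bond order, and S1-C5 has covered 21% of the way to its product bond order. The blind forecast that S1-C5 would be further along than C4-C8 at the transition state does not hold: at the transition state, S1-C5 and C4-C8 are about equally far along. The two bonds drawn as triple stand as follows: the saddle point has C4-N7 with a bond order of 2.20 at the transition state and C8-C5 with a bond order of 2.61. On average the two forming bonds stand at 20% of their change in bond order, and this is an early transition state. Along the path the bonds change in one stage.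

Turning to energies, the level is ωB97X-D/def2-TZVP//B3LYP-D3(BJ)/def2-SVP in the gas phase and the energies are given in free energy (harmonic, 1 atm), unless something else is named; a barrier is counted from the complex of the two partners. Which partner gives electrons to which? The gap from the HOMO of partner A to the LUMO of partner B at B3LYP-D3(BJ)/def2-SVP, 7.0 eV, and the gap from the HOMO of partner B to the LUMO of partner A at B3LYP-D3(BJ)/def2-SVP, 7.0 eV, are about the same. What does it cost to bend each partner into shape? The electronic distortion energy of partner A at B3LYP-D3(BJ)/def2-SVP in the gas phase, 13.1 kcal/mol, and that of partner B, 12.4 kcal/mol, are about the same. Once bent, the two partners meet with an electronic interaction energy of -14.1 kcal/mol between the two distorted partners at the transition state at B3LYP-D3(BJ)/def2-SVP in the gas phase.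

How high is the step? Keeping the structures of the saddle point and of the minima on both sides as B3LYP-D3(BJ)/def2-SVP gave them, the barrier in free energy (harmonic, 1 atm) above the complex of the two partners in the gas phase is 21.2 kcal/mol at B3LYP-D3(BJ)/def2-SVP, 26.0 kcal/mol at M06-2X/def2-TZVP, 21.1 kcal/mol at PBE0-D3(BJ)/def2-TZVP, 24.5 kcal/mol at ωB97M-V/def2-TZVP and 25.9 kcal/mol at ωB97X-D/def2-TZVP. The blind forecast of 17.0 kcal/mol for the barrier in free energy (harmonic, 1 atm) above the complex of the two partners at ωB97X-D/def2-TZVP//B3LYP-D3(BJ)/def2-SVP in the gas phase came out 8.9 kcal/mol too low. The step ends with a reaction energy in free energy (harmonic, 1 atm) between the minima at the two ends of the path at ωB97X-D/def2-TZVP//B3LYP-D3(BJ)/def2-SVP in the gas phase that comes to -66.5 kcal/mol.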